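`C/[CH:9]=[C:7](/C)N.N[CH2:6][CH:8]=O`

Four reacting atoms, C6, C8, C7 and C9, make up the ring at the saddle point in which the bonds change, and the step as drawn is `C/[CH:9]=[C:7](/C)N.N[CH2:6][CH:8]=O>>C[C@H:9]([C@:7](C)(N)[CH:8]=O)[CH2:6]N`. The bonds that change in this step: two carbon-carbon bonds form, a carbon-carbon bond breaks and a carbon-carbon double bond becomes a single bond; the members of its class, steps that start from two molecules, drawn from a public data set and recomputed here, share this pattern. Membership goes by the changing bonds and by which of them share an atom, not by what else the molecules bear; the largest member has 10 non-hydrogen atoms. One molecule is the enamine `C/[CH:9]=[C:7](/C)N`. Its double bond is C7-C9: C9 carries a methyl group and one hydrogen, and C7 carries a methyl group and an amino group. The other molecule is the amino aldehyde `N[CH2:6][CH:8]=O`. C8 is its aldehyde carbon, with the oxygen and one hydrogen on it, and C6 is a methylene carbon carrying an amino group. C6-C8 is the single bond linking those two carbons, and it breaks. C6-C9 forms, which puts the methylene carbon on the carbon of the double bond that carries the hydrogen. C8-C7 forms, which puts the aldehyde carbon on the carbon of the double bond that carries the amino group. C7-C9 drops to a single bond. The product is the open chain `C[C@@H:9]([CH2:6]N)[C@:7](C)(N)[CH:8]=O`. In it, C7 bears a methyl group, an amino group, the aldehyde group and C9, while C9 bears a methyl group, one hydrogen, the aminomethyl group and C7. Both are stereocentres as drawn. B3LYP-D3(BJ)/def2-SVP, gas phase, for energies, geometries and harmonic frequencies alike; in this class two molecules meet at the saddle point, and both barriers count from the separated molecules. No vibration is ever at rest; what all of them keep at absolute zero is the zero-point energy, and its change enters the barrier. This step's barrier: 59.9 kcal/mol in electronic energy, 60.8 kcal/mol with zero-point energy; the correction is +0.9 kcal/mol. The class is counted over 186 steps: their median correction is +0.9 kcal/mol, and four in five of them fall between +0.1 kcal/mol and +1.5 kcal/mol; the step told here lies inside that range. An estimate for a further step of the class: its electronic barrier and 0.9 kcal/mol on top, give or take 0.8 kcal/mol; at least four counted steps in five bear that out. For this step the sum is 60.8 kcal/mol, the computed barrier 60.8 kcal/mol: a gap of 0.0 kcal/mol, inside the margin.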